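Bonds to make and break, by label, start from the drawing: `[CH:8]#[N+:7][NH-:2].c1ccc(/[CH:1]=[N:4]/c2ncco2)cc1>>c1ccc([C@@H:1]2[NH:2][N:7]=[CH:8][N:4]2c2ncco2)cc1`. As drawn, from left to right, this step is a 1,3-dipolar cycloaddition of a nitrile imine to an imine. Two bonds form: C8-N4 and N2-C1. No atom leaves its partner anywhere in the drawing; what is lost is multiple bonding. N4-C1 is the double bond of the imine and drops to a single bond. C8-N7 is drawn triple in the nitrile imine and double in the product.

The left side has two separate molecules, each neutral overall. The nitrile imine is a chain of three heavy atoms, C8, N7 and N2, with one hydrogen on each end atom, a formal plus charge on N7 and a formal minus charge on N2. In the imine, C1 carries a hydrogen and a phenyl ring. N4 carries an oxazole ring, attached through the ring carbon that stands between the ring oxygen and the ring nitrogen.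

The right side is one molecule with no formal charges. Its new five-membered ring runs C1, N2, N7, C8, N4 and back to C1, so it holds two carbons and three nitrogens. C1 has four different neighbours: hydrogen, the phenyl ring, N2 and N4. That makes it a stereocentre, drawn with one configuration. N4 has three neighbours: C1, C8 and the oxazole carbon. N7 has two, N2 and C8, and carries no hydrogen.

The comparison is of electronic energies in the gas phase; the two levels differ in how the energy is computed, not in the structures: the geometries are those of B3LYP-D3(BJ)/def2-SVP; by reaction energy is meant the difference between the separate, relaxed molecules of the two sides. For this step the calculation gives a reaction energy of -54.8 kcal/mol at B3LYP-D3(BJ)/def2-SVP and of -60.5 kcal/mol at ωB97M-V/def2-TZVP: a shift of -5.7 kcal/mol. Among the 49 steps counted for this class, shifts run from -4.9 kcal/mol to -1.7 kcal/mol in eight cases of ten, with a median of -3.0 kcal/mol; this step is among those counted and lies under that span. With a further step of this class in hand, take 3.0 kcal/mol off the value at B3LYP-D3(BJ)/def2-SVP, and the result estimates that step's reaction energy at ωB97M-V/def2-TZVP; 1.9 kcal/mol is the margin, that span's farthest reach from its median; such a margin covers the move from one level to the other and says nothing of the error left at the second. For this step the rule yields -54.8 kcal/mol less 3.0 kcal/mol, that is -57.8 kcal/mol, where ωB97M-V/def2-TZVP gives -60.5 kcal/mol, a gap of 2.7 kcal/mol, outside the margin.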